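What are the transition-state geometry and the barrier of the step `C(=C/c1c([c:4]cc(-c2ccc3c(ccc(CO)c3)c2)c1)OC[CH:8]=[CH2:6])/CCCCC>>c1cc(CO)cc2ccc(cc21)-c1cc(c2[c:4](c1)[C@H:8](CO2)[CH2:6])/C=C\CCCCC`?

In the reactant, C4 is the ring carbon that bears the unpaired electron. Its ring neighbour carries the ether oxygen, and that oxygen bears a methylene group joined to C8. C8 is the inner alkene carbon, double-bonded to the terminal C6. The other ring neighbour of the carbon bearing the oxygen has an alkenyl chain, and a naphthyl group with a hydroxymethyl group sits on the same ring.

What happens here is an attack of an aryl radical on an allyl group that makes a five-membered ring.

The C8-C4 bond forms, and C6-C8 falls to a single bond. The forecaster reasoned that an aryl radical was among the most reactive carbon radicals. It expected a strong sigma bond in place of a pi bond to make the step strongly exothermic, and it expected an early transition state with a small intrinsic barrier. The forecaster judged the closing of the ring and the lost rotational freedom of the allyl chain to be the main costs. Frozen rotors should add a further cost in free energy. The forming bond should be long at such a transition state. The tether should keep it somewhat shorter than in intermolecular cases.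

Now the new bond. The optimised structures have a C8-C4 length of 2.31 Å in the transition state and a C8-C4 distance of 1.52 Å at the path's end. The blind forecast of 2.30 Å for C8-C4 at the saddle ended up 0.01 Å too short. For the two alkene carbons they have C6-C8 measuring 1.32 Å at the reactant end, a C6-C8 distance of 1.34 Å at the transition state and a C6-C8 distance of 1.48 Å at the product end.

The source of energies and coordinates is OrbMol v2, a neural network potential. The measure is gas-phase free energy (1 atm, 298 K, low modes treated after Grimme), from the starting minimum.

This step has a barrier of 3.0 kcal/mol. The blind guess of 5.5 kcal/mol for the barrier was 2.5 kcal/mol too high. For the balance of the whole step, the computation shows a -32.9 kcal/mol reaction energy between the minima at either end. The path was traced from a single initial conformer. The potential approximates ωB97M-V with def2-TZVPD.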